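In `C/[N:7]=[N+:1](\C)[N-:5]c1cccc(Cl)c1.Cl[C:8]#[CH:9]>>C[N:7]1[N:1](C)[N:5](c2cccc(Cl)c2)[C:8](Cl)=[CH:9]1` two bonds have to be made, N7-C9 and N5-C8, and no bond has to be broken outright. Of the bonds already there, N7-N1 drops to a single bond and C9-C8 drops to a double bond.

Which atoms of the chain carry these changes? In `C/[N:7]=[N+:1](\C)[N-:5]c1cccc(Cl)c1` three nitrogens stand in a row. N7 carries a methyl group and is double-bonded to N1, which carries another methyl group and the formal positive charge. N5, at the other end of the row, carries the formal negative charge and the chlorophenyl ring.

What does the other partner bring? In `Cl[C:8]#[CH:9]` the two carbons share a triple bond, C8 carries the chlorine and C9 carries the hydrogen.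

Which end of the chain meets which carbon? The labels settle it. N7-C9 forms between the methyl-bearing end and the hydrogen-bearing carbon. N5-C8 forms between the ring-bearing end and the chlorine-bearing carbon.

What stands at the end of the step? In `C[N:7]1[N:1](C)[N:5](c2cccc(Cl)c2)[C:8](Cl)=[CH:9]1` a ring closes through N7, N1, N5, C8 and C9. The chlorine on C8 stands next to N5 with its chlorophenyl ring, and the hydrogen on C9 stands next to N7 with its methyl group. The formal charges on N1 and N5 are gone, and the product as drawn carries none. The one double bond of the ring lies between the two carbons.

What lies between the two ends of the step? At the transition state the reacting atoms form a ring of five atoms. How high is that saddle point?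

Energies are electronic, at B3LYP-D3(BJ)/def2-SVP; the barrier is counted from the complex of the two partners; each number in a solvent rests on single points at the gas-phase geometries and is set against the gas phase; 0.5 kcal/mol or less counts as about the same. For this step the calculation finds a barrier of 16.9 kcal/mol in the gas phase.

Acetonitrile raises the barrier by 0.6 kcal/mol in the conductor-like model and lowers it by 0.3 kcal/mol in SMD: the second counts as about the same as in the gas phase. Toluene raises the barrier by 0.3 kcal/mol in the conductor-like model and lowers it by 0.4 kcal/mol in SMD: both count as about the same as in the gas phase. In the conductor-like model the barrier comes out about the same in acetonitrile and in toluene: 0.3 kcal/mol apart.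

Charges are IAO charges. The labelled atoms are the three nitrogens N7, N1 and N5 of the chain and the two triple-bonded carbons C8 and C9; at them N7-C9 and N5-C8 form, N7-N1 drops to a single bond and C9-C8 drops to a double bond. Signs aside, the labelled atoms bear 0.19 e less charge at the transition state than at the reactant end of the path. In every 100 steps computed alike whose labelled atoms bear over 0.10 e less charge, signs aside, at the transition state, acetonitrile in the conductor-like model lowers the barrier in 31, raises it in 34 and leaves it about the same in 35: this step belongs to the 34 with the higher barrier; in SMD acetonitrile leaves this step's barrier about the same.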